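`Br[C:3]#[N+:1][O-:7].CC/[CH:5]=[CH:2]\C>>CC[C@H:5]1[C:3](Br)=[N:1][O:7][C@H:2]1C`

`Br[C:3]#[N+:1][O-:7].CO/[CH:5]=[CH:2]\C>>CO[C@@H:5]1[C:3](Br)=[N:1][O:7][C@@H:2]1C`

The two reactions shown share their class: either one, taken from left to right as drawn, is a 1,3-dipolar cycloaddition of a nitrile oxide to an alkene.

Both reactions start from the same nitrile oxide, which carries bromine on C3 and runs on through N1 to O7. Its partner in each is an alkene with C5 and C2 as the double-bond carbons and a methyl group on C2. On the right-hand side of each reaction stands a five-membered ring of C3, N1, O7, C2 and C5. That ring holds two new bonds: C3-C5 forms and O7-C2 forms. C5-C2 drops to a single bond, and the triple bond C3-N1 is drawn as a double bond on the right-hand side. The formal charges on N1 and O7 are gone. The one group that is changed sits on C5: the ethyl member has an ethyl group there, the methoxy member a methoxy group, joined through its oxygen. On both sides that group stands directly on C5, an atom whose bonds change; on the right-hand side C5 is a ring atom bonded to C3 and C2.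

Both reaction energies are defined alike: the difference between the separate, relaxed molecules of the two sides, with the left-hand side subtracted; the same structures, those optimised at B3LYP-D3(BJ)/def2-SVP, are used at both levels; neither the kind of energy nor the medium changes: each number is an electronic reaction energy in the gas phase; which member has the lower, that is the more negative, reaction energy is said only for differences above 1.0 kcal/mol.

At B3LYP/def2-SVP, -44.3 kcal/mol is computed as the reaction energy of the ethyl member, -41.6 kcal/mol as that of the methoxy member; the ethyl member's reaction energy is the lower of the two, by 2.7 kcal/mol.

At B3LYP-D3(BJ)/def2-SVP the ethyl member shows a reaction energy of -52.6 kcal/mol, the methoxy member one of -48.3 kcal/mol, so that the ethyl member lies 4.3 kcal/mol lower.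

Subtracting the ethyl member's reaction energy from the methoxy member's gives the energy of a formal exchange: the methoxy member's reaction forwards, the ethyl member's backwards.

On going from B3LYP/def2-SVP to B3LYP-D3(BJ)/def2-SVP the reaction energy of the ethyl member shifts by -8.3 kcal/mol, the one of the methoxy member by -6.7 kcal/mol; the difference between the two changes by 1.6 kcal/mol, from +2.7 kcal/mol to +4.3 kcal/mol.

For 865 pairs from 961 reactions of the class, a pair's difference changes by a median of 0.6 kcal/mol, against 7.4 kcal/mol for a reaction energy alone, both as sizes; in eight pairs out of ten the change is 1.3 kcal/mol or less; a lower member is named at B3LYP/def2-SVP in 597 pairs; at B3LYP-D3(BJ)/def2-SVP that member stays lower in 528, gives way in 8, and the call is too close in 61; that count includes this pair.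

For one more pair from the class, the difference at B3LYP-D3(BJ)/def2-SVP can be put equal to the one at B3LYP/def2-SVP, a rule that is off by 1.3 kcal/mol or less eight times out of ten; the ranking is kept in 528 of 597 ranked pairs; single reaction energies are shifted at least twice as much, 7.4 kcal/mol against 0.6 kcal/mol in the median; the accuracy of either level is not what these counts test.

This pair: a change of 1.6 kcal/mol in the difference, outside the 1.3 kcal/mol that covers eight pairs in ten; the ethyl member stays the lower member, at B3LYP/def2-SVP and at B3LYP-D3(BJ)/def2-SVP.

How often such an estimate holds was counted on some computed cases of the class; for further cases it may hold less often.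

For steps of this kind the more reliable ωB97M-V/def2-TZVP puts the reaction energy about 7 kcal/mol lower than B3LYP-D3(BJ)/def2-SVP does.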